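The forecaster could see the drawn structures, the list of bonds that change, and the level and medium of the calculation. It saw no energy, no distance and no bond order. The reaction on the page is `C[CH2:2][CH2:7][O:8][CH2:1][NH2:6]>>[NH:6]=[CH2:1].[O:8]=[CH2:7].C[CH3:2]`: the open-chain reactant `CCCOCN` gives three products, `C=N`, `C=O` and `CC`.

Reading the drawing is simple enough. H6 sits on N6 in the reactant and on C2 in the product. The chain between them holds C1, O8 and C7, so the reacting atoms make a ring of six at the transition state. C2-H6 forms. N6-H6 breaks, C1-O8 breaks and C7-C2 breaks. C1-N6 rises to a double bond, and C7-O8 rises to a double bond.

The forecaster reasoned that the groups involved were plain and unactivated, a primary amine, a simple ether oxygen and an ethyl residue. It reasoned that nothing in the molecule would ease the step, and that the lone pairs on nitrogen and oxygen could help only by feeding the new double bonds. The forecaster argued that cleaving a carbon-oxygen and a carbon-carbon bond in one step should demand a heavy reshuffling of electrons, and it expected the barrier to stand above that of an ordinary retro-ene reaction of a hydrocarbon. The forecaster judged that the energy released overall and the cost of cutting strong bonds would balance, so it expected a central transition state. The hydrogen was expected to sit about equally between N6 and C2, with N6-H6 clearly stretched. The forecaster pictured C1-O8 as elongated and largely cleaved, yet it expected the two atoms to remain within bonding range.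

Now the saddle point itself. For the four bonds that form or break, the calculation gives 1.54 Å for C2-H6 and 1.18 Å for N6-H6 and 2.13 Å for C1-O8 and 2.29 Å for C7-C2 at the transition state. The hydrogen thus sits nearer to N6 than the forecaster's guess of about equal sharing had placed it. A word on definitions: bond orders are Wiberg bond orders in the IAO basis and charges are IAO charges, at B3LYP-D3(BJ)/def2-SVP on the data set's geometries. On how far the hydrogen transfer has come: N6-H6 stands at 38% of its change in bond order at the transition state, and C2-H6 stands at 30% of its change in bond order. For the two skeletal bonds, C1-O8 stands at 72% of its change in bond order, and C7-C2 stands at 62% of its change in bond order. The two bonds to the new double-bonded fragments show a C1-N6 bond order of 1.60 and a C7-O8 bond order of 1.56. Over the whole ring, on average the four forming and breaking bonds stand at 51% of their change in bond order, and the calculation gives a synchronicity of 0.78 at the transition state.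

Next the energies, and here a convention is needed: unless something else is named, an energy here is an electronic energy at B3LYP-D3/TZVP in the gas phase, and a barrier is counted from the reactant as the data set optimised it on its own. The energies are the RGD1 data set's own, at B3LYP-D3/TZVP; the set assigned the saddle point to this reaction with a trained classifier and reports no path followed from it at a DFT level; bond orders and charges are ours, at B3LYP-D3(BJ)/def2-SVP on the data set's geometries. The calculation gives a barrier of 78.3 kcal/mol in electronic energy at B3LYP-D3/TZVP in the gas phase (above the reactant as the data set optimised it on its own). For the balance of the two sides it gives a reaction energy of 31.7 kcal/mol in electronic energy at B3LYP-D3/TZVP in the gas phase (between the molecules of the two sides, each as the data set optimised it on its own). The calculation thus puts the reaction uphill, so the guess of energy released overall does not hold at this level. For the back reaction it gives a reverse barrier of 46.6 kcal/mol in electronic energy at B3LYP-D3/TZVP in the gas phase (above the separate products, each as the data set optimised it on its own).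

That leaves the guesses, one at a time. On the height of the climb: the blind forecast of 58.0 kcal/mol for the barrier in electronic energy at B3LYP-D3/TZVP in the gas phase (above the reactant as the data set optimised it on its own) came out 20.3 kcal/mol too low. On the look of the saddle point: the blind forecast that the transition state would be central holds: the saddle point is central. On the bond that gives up the hydrogen: the blind forecast of 1.35 Å for N6-H6 at the transition state came out 0.17 Å too long. On the ether bond: the forecast of 1.95 Å for C1-O8 came out 0.18 Å too short.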